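`c1csc(/[CH:8]=[CH:2]/[CH:7]=[CH2:9])c1.C[C:3]#[C:6]C#N`

Start with what you can see in the structures. A thienyl ring sits on C8, at one end of the diene, and the other end, C9, is a bare methylene end. On the alkyne, C3 carries a methyl group and C6 carries a cyano group. Here is the step as drawn: `c1csc(/[CH:8]=[CH:2]/[CH:7]=[CH2:9])c1.C[C:3]#[C:6]C#N>>C[C:3]1=[C:6](C#N)[C@H:8](c2cccs2)[CH:2]=[CH:7][CH2:9]1`. As drawn, from left to right, this step is a Diels-Alder reaction with an alkyne as the dienophile.

Which bonds change? C9-C3 forms and C8-C6 forms, so two new bonds close a ring. C7-C2 rises to a double bond. C9-C7 drops to a single bond, C2-C8 drops to a single bond, and C3-C6 drops from a triple to a double bond. At the transition state the reacting atoms form a ring of six atoms.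

What would you expect from these structures? The forecaster reasoned that the cyano group should lower the empty orbital of the alkyne. It reasoned that the thienyl group should raise the filled orbital of the diene. The methyl group was thought to give no help. Alkynes were thought to be poorer partners than matching alkenes. The forecaster expected a barrier above that of a strongly activated alkene and below that of an unactivated case. The forecaster reasoned that two pi bonds would give way to two new single bonds. It expected some conjugation to be lost on the way, and it expected the balance to be a release of energy.

Now, what does "the barrier" mean? One saddle point can be quoted as several numbers. For this case, energies are given in electronic energy at ωB97M-V/def2-TZVP//B3LYP-D3(BJ)/def2-SVP in the gas phase and a barrier is counted from the separated molecules, unless something else is named. The calculation arrives at a barrier that comes to 22.7 kcal/mol above the separated molecules, in electronic energy at ωB97M-V/def2-TZVP//B3LYP-D3(BJ)/def2-SVP in the gas phase. On the height of this climb, the blind forecast of 24.0 kcal/mol for the barrier in electronic energy above the separated molecules at ωB97M-V/def2-TZVP//B3LYP-D3(BJ)/def2-SVP in the gas phase lies 1.3 kcal/mol over the calculated value and counts as a hit.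

From where do you count? Move the zero and the same saddle point stands at a barrier that comes to 25.5 kcal/mol above the complex of the two partners, in electronic energy at ωB97M-V/def2-TZVP//B3LYP-D3(BJ)/def2-SVP in the gas phase. Ask the same question of the geometry's own method, and counted from the complex of the two partners the barrier in electronic energy at B3LYP-D3(BJ)/def2-SVP in the gas phase is 4.0 kcal/mol higher than counted from the separated molecules. Keep basis-set superposition in mind: with a double-zeta basis, partners that sit close use each other's basis functions, so the complex and the saddle point both come out a few kcal/mol too low relative to the separated molecules.

Now leave the structures alone and change the method. What do you get? Keeping the structures of the saddle point and of the minima on both sides as B3LYP-D3(BJ)/def2-SVP gave them, the barrier in electronic energy above the separated molecules in the gas phase is 14.2 kcal/mol at B3LYP-D3(BJ)/def2-SVP, 13.3 kcal/mol at PBE0-D3(BJ)/def2-SVP, 22.6 kcal/mol at ωB97X-D/def2-TZVP and 22.7 kcal/mol at ωB97M-V/def2-TZVP. Set against the first of these, from B3LYP-D3(BJ)/def2-SVP to PBE0-D3(BJ)/def2-SVP//B3LYP-D3(BJ)/def2-SVP the barrier, counted from the separated molecules, moves by 0.9 kcal/mol: the two values count as about the same; both barriers are in electronic energy in the gas phase. In the same comparison, from B3LYP-D3(BJ)/def2-SVP to ωB97X-D/def2-TZVP//B3LYP-D3(BJ)/def2-SVP the barrier, counted from the separated molecules, rises by 8.4 kcal/mol; both barriers are in electronic energy in the gas phase.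

And if a continuum surrounds the molecules? At B3LYP-D3(BJ)/def2-SVP, in electronic energy, a conductor-like polarizable continuum model of acetonitrile in place of the gas phase moves the barrier, counted from the separated molecules, by 0.2 kcal/mol: the two values count as about the same. Next, at B3LYP-D3(BJ)/def2-SVP, in electronic energy, the SMD (solvation model based on density) continuum model of acetonitrile in place of the gas phase moves the barrier, counted from the separated molecules, by 0.3 kcal/mol: the two values count as about the same. Change the solvent and at B3LYP-D3(BJ)/def2-SVP, in electronic energy, a conductor-like polarizable continuum model of toluene in place of the gas phase moves the barrier, counted from the separated molecules, by 0.0 kcal/mol: the two values count as about the same. Then, at B3LYP-D3(BJ)/def2-SVP, in electronic energy, the SMD (solvation model based on density) continuum model of toluene in place of the gas phase moves the barrier, counted from the separated molecules, by 0.7 kcal/mol: the two values count as about the same.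

Where does the step lead? The step delivers a reaction energy that comes to -59.9 kcal/mol between the separate, relaxed molecules of the two sides, in electronic energy at ωB97M-V/def2-TZVP//B3LYP-D3(BJ)/def2-SVP in the gas phase. The path shows a reaction energy that comes to -57.1 kcal/mol between the minima at the two ends of the path, in electronic energy at ωB97M-V/def2-TZVP//B3LYP-D3(BJ)/def2-SVP in the gas phase. It also shows a reaction energy that comes to -52.0 kcal/mol between the minima at the two ends of the path, in electronic energy at B3LYP-D3(BJ)/def2-SVP in the gas phase. The blind forecast of -41.0 kcal/mol for the reaction energy in electronic energy between the separate, relaxed molecules of the two sides at ωB97M-V/def2-TZVP//B3LYP-D3(BJ)/def2-SVP in the gas phase lies 18.9 kcal/mol over the calculated value.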